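`CCC/[C:2](=[CH:4]/[CH:7]=[CH2:6])[CH:8]=[CH2:9]`

Look at the ends of the chain, where the new bond has to form: in both compounds C6 and C9 are plain methylene ends, and neither carries a substituent. The group that differs sits on C2, an inner carbon of the triene, bonded to C4 and C8. One compound is the propyl member, `CCC/[C:2](=[CH:4]/[CH:7]=[CH2:6])[CH:8]=[CH2:9]`, which closes to `CCCC1=CCCC=C1`. The other is the 3-cyanophenyl member, `N#Cc1cccc(/[C:2](=[CH:4]/[CH:7]=[CH2:6])[CH:8]=[CH2:9])c1`, which closes to `N#Cc1cccc(C2=CCCC=C2)c1`. Each product is a six-membered ring with two double bonds.

The only new bond is C6-C9. C2 stands two bonds from C9 and three from C6, and no new bond reaches it. It still sits in two of the changing bonds: C4-C2 drops to a single bond and C2-C8 rises to a double bond. Elsewhere C7-C4 rises to a double bond, while C6-C7 and C8-C9 drop to single bonds.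

The forecaster reasoned that the flat aryl ring would lie coplanar with the chain and extend its conjugation in the reactant. It thought that this gain would be partly lost once the chain twisted to bring C6 and C9 together. It reasoned that the cyano group would do little to make up for this from its meta position. The forecaster judged that a saturated propyl chain would neither conjugate with the reactant nor be much disturbed on the way up. The forecaster expected the propyl member to have the lower barrier and guessed the size of the gap.

Now the barriers. The level is ωB97M-V/def2-TZVP//B3LYP-D3(BJ)/def2-SVP in the gas phase and the energies are given in electronic energy, unless something else is named; a barrier is counted from the reactant at its lowest located minimum. The blind forecast that the propyl member would have the lower barrier does not hold: the barrier in electronic energy above the reactant at its lowest located minimum at ωB97M-V/def2-TZVP//B3LYP-D3(BJ)/def2-SVP in the gas phase for the propyl member, 30.3 kcal/mol, is higher than that for the 3-cyanophenyl member, 29.2 kcal/mol. As for the size of the gap, the blind forecast of 1.2 kcal/mol for the gap by which the propyl member would lie below the other, both barriers taken in electronic energy above the reactant at its lowest located minimum at ωB97M-V/def2-TZVP//B3LYP-D3(BJ)/def2-SVP in the gas phase, came out 2.3 kcal/mol too large. Set side by side in the calculation, the barrier in electronic energy above the reactant at its lowest located minimum at ωB97M-V/def2-TZVP//B3LYP-D3(BJ)/def2-SVP in the gas phase of the propyl member lies 1.1 kcal/mol above that of the 3-cyanophenyl member.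

Next come the transition states themselves. The bond orders are of Wiberg's kind, in the IAO basis, at B3LYP-D3(BJ)/def2-SVP. The bond to ask about is the new one between the chain ends. The share of its change in bond order that C6-C9 has made at the transition state of the 3-cyanophenyl member, 41%, and that at the transition state of the propyl member, 40%, are about the same. Placed along the path, the transition state is central in both members.

The step ends in the ring drawn above, and the reaction energy in electronic energy between the separate, relaxed molecules of the two sides at ωB97M-V/def2-TZVP//B3LYP-D3(BJ)/def2-SVP in the gas phase for the 3-cyanophenyl member, -21.0 kcal/mol, and that for the propyl member, -20.7 kcal/mol, are about the same.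

Going back to the energies from the geometry step, the barrier in electronic energy above the reactant at its lowest located minimum at B3LYP-D3(BJ)/def2-SVP in the gas phase for the propyl member, 28.0 kcal/mol, is higher than that for the 3-cyanophenyl member, 26.6 kcal/mol.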